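In `C1CC1[N+:3](=[CH2:2])[O-:4].C/[CH:9]=[N:8]/C>>C[C@H:9]1[O:4][N:3](C2CC2)[CH2:2][N:8]1C`, which bonds have to be made and broken, and how high is the barrier?

Two bonds have to be made, C2-N8 and O4-C9, and two double bonds have to give up their second bond: C2-N3 drops to a single bond, and N8-C9 drops to a single bond. As drawn, from left to right, this step is a 1,3-dipolar cycloaddition of a nitrone to an imine.

Start with the nitrone, `[CH2:2]=[N+:3]([O-:4])C1CC1`. Its carbon, C2, is a methylene end: two hydrogens and a double bond to N3. N3 carries a positive formal charge and has three neighbours: C2, O4 and one carbon of a three-membered carbon ring. That ring is a spectator as drawn, with none of its bonds among those that change. O4 is joined to N3 by a single bond and carries the negative formal charge. So the nitrone offers two ends for new bonds, C2 and O4, with N3 between them.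

The imine, `C/[CH:9]=[N:8]/C`, brings the other two reacting atoms. N8 carries a methyl group and is doubly bonded to C9, and C9 carries a hydrogen and a second methyl group. The two methyl groups are drawn trans across N8-C9, and the imine has no formal charges. The pairing of ends is fixed by the drawing: C2 bonds to the imine nitrogen, N8, and O4 bonds to the imine carbon, C9.

What is new in the product, `C[C@H:9]1[O:4][N:3](C2CC2)[CH2:2][N:8]1C`, is a saturated five-membered ring of O4, N3, C2, N8 and C9. C2 is now a methylene group between two nitrogens. C9 bears oxygen, nitrogen, methyl and hydrogen, and it is drawn as a stereocentre of one configuration. N3 and O4 carry no formal charge, and the bond between them is drawn single on both sides of the arrow.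

Barriers from the separated molecules, in electronic energy, in the gas phase, on geometries optimised at B3LYP-D3(BJ)/def2-SVP. The transition state computed for this step is the endo one; the exo one lies lower in energy. At M06-2X/def2-TZVP this step's barrier is 19.0 kcal/mol, at ωB97M-V/def2-TZVP 18.2 kcal/mol: a move by -0.8 kcal/mol. The 47 steps of its class computed alike show -0.6 kcal/mol in the median for that change, eight of ten between -1.1 kcal/mol and -0.2 kcal/mol: this step lies inside that span. A next step of this class computed alike: its barrier at M06-2X/def2-TZVP plus the class's median, give or take 0.5 kcal/mol, is what to expect at ωB97M-V/def2-TZVP: it held in eight of ten or more of these steps. For this step too the sum came within the allowance: 18.4 kcal/mol, 0.2 kcal/mol from its barrier at ωB97M-V/def2-TZVP; taken as it is, the barrier at M06-2X/def2-TZVP misses that at ωB97M-V/def2-TZVP by 0.8 kcal/mol; this step is one of the 47 steps counted.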